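Read from the structures as drawn, the reactant `CS[C:9](=[S:6])[O:4][CH2:1][CH2:5]C(=O)C(F)(F)F` is an open chain with a different group at each end. At one end sits a thiocarbonyl carbon, C9, which bears the doubly bonded sulfur S6, a methylthio group and the oxygen O4. At the other end sits a ketone carbonyl whose carbon carries a trifluoromethyl group. Two methylene carbons link these ends: C1 is bonded to O4, and C5 is bonded to C1 and to the ketone carbonyl carbon. One of the two hydrogens on C5 is named H5. The step as drawn is `CS[C:9](=[S:6])[O:4][CH2:1][CH2:5]C(=O)C(F)(F)F>>CS[C:9]([SH:6])=[O:4].O=C(C(F)(F)F)[CH:5]=[CH2:1]`. As drawn, from left to right, this step is a Chugaev elimination. One molecule gives two. The sulfur S6 is the atom that receives H5: H5-S6 forms as a new bond, and H5-C5 breaks. The C1-O4 bond breaks as well, and this parts the carbon chain from the sulfur-bearing fragment. Within the chain, C5-C1 rises to a double bond. At C9, O4-C9 rises to a double bond and C9-S6 drops to a single bond. The methylthio group on C9 and the ketone carbonyl on C5, with its trifluoromethyl group, take part in none of these changes as drawn. At the saddle point the reacting atoms H5, S6, C9, O4, C1 and C5 form a ring of six atoms, with the ketone carbonyl s-cis to the forming C5-C1 double bond. The products are `CSC(=O)S`, now a carbonyl compound with a hydrogen on sulfur, and `[CH2:1]=[CH:5]C(=O)C(F)(F)F`, now a ketone with a terminal methylene at C1.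
Electronic energies in the gas phase, barriers from the reactant at its lowest located minimum; both levels on geometries from B3LYP-D3(BJ)/def2-SVP. Between B3LYP/def2-SVP and B3LYP-D3(BJ)/def2-SVP this step's barrier moves by -0.4 kcal/mol: from 33.9 kcal/mol to 33.5 kcal/mol. The class's own record, 94 steps computed alike: a median move of -0.5 kcal/mol, eight of ten from -1.6 kcal/mol to +0.8 kcal/mol: this step lies inside that span. Between B3LYP/def2-SVP and B3LYP-D3(BJ)/def2-SVP the class's median move is small, -0.5 kcal/mol: on a next step of this class computed alike it is the allowance that counts: 1.3 kcal/mol around the barrier at B3LYP/def2-SVP with the median added, as in eight of ten or more of these steps. For this step the sum is 33.4 kcal/mol and the barrier at B3LYP-D3(BJ)/def2-SVP 33.5 kcal/mol: 0.1 kcal/mol apart, within the allowance; with nothing added the two barriers lie 0.4 kcal/mol apart; this step is one of the 94 steps counted.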